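Which bonds have to be made, and which have to give way, in `CC[C:7]#[N+:9][N-:5]C.C=[C:3]=[CH2:6]>>C=[C:3]1[N:5](C)[N:9]=[C:7](CC)[CH2:6]1`? Two bonds form: C7-C6 and N5-C3. C7-N9 drops to a double bond, and C6-C3 drops to a single bond. N9-N5 is drawn as a single bond on both sides of the arrow.

What does each partner bring to these bonds? The nitrile imine `CC[C:7]#[N+:9][N-:5]C` offers a chain of three atoms, C7, N9 and N5. C7 carries the ethyl group and is triply bonded to N9, which bears the formal positive charge. N5 carries the methyl group and the formal negative charge. The allene `C=[C:3]=[CH2:6]` has C3 as its central carbon, with a double bond to each of two methylene ends, and C6 is one of those ends.

Which of the two double bonds of the allene takes part? The one between C3 and C6 does. C3 keeps its double bond to the other methylene carbon, which stands outside the new ring in the product.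

Which ends of the chain meet which carbons? C7 joins the terminal carbon C6, and N5 joins the central carbon C3.

What stands on the far side of the arrow? The product `C=[C:3]1[CH2:6][C:7](CC)=[N:9][N:5]1C` has a five-membered ring of C3, N5, N9, C7 and C6. N5 still bears its methyl group and C7 its ethyl group, C7 is double-bonded to N9, and C6 is now a ring methylene. The formal charges of the chain are gone.

What lies between the two sides? The step passes through one transition state, at which the reacting atoms form a ring of five atoms.

Each number in a solvent rests on single points at the gas-phase geometries, in electronic energy at B3LYP-D3(BJ)/def2-SVP, and is set against the gas phase; the barrier is counted from the complex of the two partners; up to 0.5 kcal/mol counts as about the same.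

For this step the calculation gives a barrier of 9.7 kcal/mol in the gas phase.

For acetonitrile, the conductor-like model raises the barrier by 0.3 kcal/mol; SMD raises it by 0.4 kcal/mol: both count as about the same as in the gas phase.

For toluene, the conductor-like model raises the barrier by 0.2 kcal/mol; SMD raises it by 0.4 kcal/mol: both count as about the same as in the gas phase.

Acetonitrile and toluene leave the barrier about where the other does, 0.1 kcal/mol apart, both in the conductor-like model.

By charge is meant the IAO charge.

The labelled atoms are, as drawn, C7, N9 and N5 of the chain and C3 and C6 of the allene: C7-C6 and N5-C3 form between them, C7-N9 drops to a double bond, and C6-C3 drops to a single bond.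

At the transition state the labelled atoms bear 0.21 e less charge, signs aside, than at the reactant end of the path.

Of every 100 steps computed alike whose labelled atoms bear over 0.10 e less charge, signs aside, at the transition state, acetonitrile in the conductor-like model lowers the barrier in 31, leaves it about the same in 36 and raises it in 33: this step is one of the 36 with about the same barrier; in SMD acetonitrile leaves this step's barrier about the same.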